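In the reactant `[H]/N=C(/N)[CH2:1][C:2]([OH:3])=[CH2:7]` the methylene carbon C1 carries an amidine group on one side and is bonded to C2 on the other. C2 bears the hydroxyl oxygen O3 and is drawn with a double bond to the terminal methylene carbon C7. The amidine group itself keeps all its bonds in this step.

What has to happen to reach `[H]/N=C(/N)[CH2:1][CH2:7]/[C-:2]=[O+:3]/[H]`? There C1 is attached to C7, and C7 sits between C1 and C2. So the C1-C2 bond breaks and the C1-C7 bond forms: the carbon with the amidine group moves from one end of the double bond to the other. The C2-C7 bond drops to a single bond, and C2-O3 rises to a double bond. C2 is left with two neighbours and a formal negative charge, and O3 has a formal positive charge.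

Which atoms take part at the saddle point? C1, C2 and C7, which form a ring of three atoms there. The saddle point and the minima on both sides were optimised at B3LYP-D3(BJ)/def2-SVP.

How high is the climb, and how is it counted? By the convention used here, barriers are counted from the minimum at the reactant end of the path; unless something else is named they are given in electronic energy, in the gas phase, at B3LYP-D3(BJ)/def2-SVP.

What do the three levels give for the barrier? The calculation finds that with the saddle point and the minima on both sides kept as optimised at B3LYP-D3(BJ)/def2-SVP, the barrier in electronic energy above the minimum at the reactant end of the path in the gas phase comes to 82.0 kcal/mol at B3LYP-D3(BJ)/def2-SVP, 82.0 kcal/mol at B3LYP/def2-SVP and 80.9 kcal/mol at M06-2X/def2-TZVP.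

Where does the product minimum lie against the reactant minimum? For the geometry's own level the calculation gives a reaction energy of 46.9 kcal/mol in electronic energy between the minima at the two ends of the path at B3LYP-D3(BJ)/def2-SVP in the gas phase. Next comes a reaction energy of 46.3 kcal/mol in electronic energy between the minima at the two ends of the path at B3LYP/def2-SVP//B3LYP-D3(BJ)/def2-SVP in the gas phase. The third level gives a reaction energy of 47.6 kcal/mol in electronic energy between the minima at the two ends of the path at M06-2X/def2-TZVP//B3LYP-D3(BJ)/def2-SVP in the gas phase.

What does the dispersion term do to the barrier? The calculation finds that at B3LYP-D3(BJ)/def2-SVP, in electronic energy, the D3(BJ) dispersion term moves the barrier, counted from the minimum at the reactant end of the path, by 0.0 kcal/mol, which counts as about the same.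

And how does the barrier move on going to the third level? According to the calculation, going from B3LYP-D3(BJ)/def2-SVP to M06-2X/def2-TZVP//B3LYP-D3(BJ)/def2-SVP, in electronic energy in the gas phase, lowers the barrier, counted from the minimum at the reactant end of the path, by 1.1 kcal/mol.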